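Let us start with what the drawing shows. The reactant is `C/[CH:8]=[CH:9]\[CH2:5][O:1]/[CH:3]=[CH:6]/[N+](=O)[O-]`. O1 is an ether oxygen between the methylene C5 and the vinylic carbon C3. C3 is doubly bonded to C6, and C6 carries the nitro group. On the other side of the oxygen, C5 is attached to C9, C9 is doubly bonded to C8, and C8 carries a methyl group. So we have an allyl arm and a vinyl arm hanging on one oxygen.

Now we look at the product, `C[C@@H:8]([CH:9]=[CH2:5])[C@@H:6]([N+](=O)[O-])[CH:3]=[O:1]`. C6-C8 forms and O1-C5 breaks. C3-O1 rises to a double bond, which gives the aldehyde, and C5-C9 rises to a double bond, which gives the terminal vinyl group. C6-C3 drops to a single bond, and C9-C8 drops to a single bond. C8 with its methyl group and C6 with its nitro group become neighbouring stereocentres. At the saddle point the reacting atoms O1, C3, C6, C8, C9 and C5 form a ring of six atoms, and its shape is a boat.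

The saddle point and the minima on both sides are optimised at B3LYP-D3(BJ)/def2-SVP; every other level is a single point on those geometries. Before any energy goes on the board, we fix the convention: what follows is electronic energy at B3LYP-D3(BJ)/def2-SVP in the gas phase wherever nothing else is named, with each barrier counted from the reactant at its lowest located minimum.

What does a change of level do to the height of this one saddle point? In which direction, and by how much?

We keep the name in front and exchange the basis set: in electronic energy in the gas phase, the change from B3LYP-D3(BJ)/def2-SVP to B3LYP-D3(BJ)/6-31G(d)//B3LYP-D3(BJ)/def2-SVP lowers the barrier, counted from the reactant at its lowest located minimum, by 1.1 kcal/mol. Next on the board is this one: in electronic energy in the gas phase, the change from B3LYP-D3(BJ)/def2-SVP to M06-2X/def2-TZVP//B3LYP-D3(BJ)/def2-SVP raises the barrier, counted from the reactant at its lowest located minimum, by 8.0 kcal/mol. For the remaining level, in electronic energy in the gas phase, the change from B3LYP-D3(BJ)/def2-SVP to ωB97M-V/def2-TZVP//B3LYP-D3(BJ)/def2-SVP raises the barrier, counted from the reactant at its lowest located minimum, by 6.1 kcal/mol.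

Now we write the heights themselves, in the same order: the barrier in electronic energy above the reactant at its lowest located minimum in the gas phase, always with the saddle point and the minima on both sides as optimised at B3LYP-D3(BJ)/def2-SVP, comes to 30.0 kcal/mol at B3LYP-D3(BJ)/def2-SVP, 28.9 kcal/mol at B3LYP-D3(BJ)/6-31G(d), 38.0 kcal/mol at M06-2X/def2-TZVP and 36.1 kcal/mol at ωB97M-V/def2-TZVP.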